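What could a forecaster see here, and what could it not see? It could see the structures and the bonds that change; it could see no number of the calculation. The step runs `C[C@H]1[C@H](C=O)[C@@:8]2(c3ccccc3)[N:5]=[CH:6][C@@H:7]1[N:9]=[N:1]2>>C[C@H]1[C@H](C=O)[C:8](c2ccccc2)=[N:5][CH:6]=[CH:7]1.[N:9]#[N:1]`. As drawn, from left to right, this step is a retro-Diels-Alder loss of dinitrogen from the bicyclic adduct of an azine and an alkene.

Read the reactant atom by atom. C8 carries the phenyl group and is bonded to N1, to N5 and to the ring carbon bearing the aldehyde group. C7 carries one hydrogen and is bonded to N9, to C6 and to the ring carbon bearing the methyl group. N1 and N9 are joined by a double bond, and so are N5 and C6. On the way to the products C8-N1 and N9-C7 break, N1 and N9 leave as dinitrogen, C8-N5 and C7-C6 are drawn double, and C6-N5 is drawn single. Three things have to be known about this step: how long the two breaking bonds are at the transition state, what kind of transition state it is, and how high the barrier is. None of them can be read off a drawing.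

The forecaster reasoned that dinitrogen was an extremely stable fragment to leave. It also reasoned that a conjugated ring would form in the same motion, so it expected an early transition state. The forecaster argued that C8 and C7 were not equivalent. It thought that density or radical character building at C8 would spread into the phenyl ring. C7 should offer nothing of that kind, having only a hydrogen and ring carbons around it. The forecaster expected C8-N1 to stretch further than N9-C7, and it guessed a length for each. The forecaster thought that an azo bridge should leave such a frame easily. It reasoned that the new ring should give less driving force than related cases, and it inferred one figure for the barrier from these two thoughts.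

Now the calculation, one question at a time. What length does C8-N1 reach? The optimised structures have C8-N1 at 1.52 Å at the reactant end of the path and C8-N1 at 1.84 Å at the transition state. The forecast of 2.25 Å for C8-N1 came out 0.41 Å too long. The other breaking bond comes with N9-C7 at 1.50 Å at the reactant end of the path and N9-C7 at 1.80 Å at the transition state. The forecast of 2.05 Å for N9-C7 came out 0.25 Å too long. N9-C7 at the transition state, 1.80 Å, is shorter than C8-N1, 1.84 Å.

Lengths leave open what kind of transition state this is, and a second measure is needed. Bond orders are Wiberg bond orders in the IAO basis and charges are IAO charges, at B3LYP-D3(BJ)/def2-SVP. What remains of the two breaking bonds? The calculation counts C8-N1 with a bond order of 0.55 at the transition state and N9-C7 with a bond order of 0.59. In the nitrogen pair it has N1-N9 with a bond order of 2.33. Along the ring come C8-N5 with a bond order of 1.26, C7-C6 with a bond order of 1.23 and C6-N5 with a bond order of 1.59. How much of the whole change does that amount to? C8-N1 has made 41% of its change in bond order, and N9-C7 has made 37% of its change in bond order. The two breaking bonds have made 39% of their change in bond order on average. The blind forecast that the transition state would be early holds: this is an early transition state. Between the two breaking bonds, C8-N1 and N9-C7 are about equally far along at the transition state, with a synchronicity of 0.95 at the transition state. Along the path the bonds change in one stage.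

The energy question remains. The level is ωB97M-V/def2-TZVP//B3LYP-D3(BJ)/def2-SVP in the gas phase and the energies are given in electronic energy with zero-point energy, unless something else is named; a barrier is counted from the minimum at the reactant end of the path. The step has a reaction energy in electronic energy with zero-point energy between the minima at the two ends of the path at ωB97M-V/def2-TZVP//B3LYP-D3(BJ)/def2-SVP in the gas phase that comes to -38.3 kcal/mol. And the climb to the transition state? The path has a barrier of 9.2 kcal/mol in electronic energy with zero-point energy above the minimum at the reactant end of the path at ωB97M-V/def2-TZVP//B3LYP-D3(BJ)/def2-SVP in the gas phase. The blind forecast of 22.0 kcal/mol for the barrier in electronic energy with zero-point energy above the minimum at the reactant end of the path at ωB97M-V/def2-TZVP//B3LYP-D3(BJ)/def2-SVP in the gas phase came out 12.8 kcal/mol too high.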